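Question: what does "the barrier" mean for the rearrangement of `[CH2:5]=[CH:9][CH2:10][O:2][c:7]1cc[c:4](N(C)C)[cH:1][cH:3]1` to `C=CC[C@@H]1C=C(N(C)C)C=CC1=O`, and which numbers can carry that name?

Read the structures as drawn. O2 joins the ring carbon C7 to the allyl chain C10, C9, C5. C3 is the ring carbon next to C7 and bears a hydrogen. The dimethylamino group sits on C4, opposite C7 in the six-membered ring, and C1 lies between C3 and C4. In the step C3-C5 forms and O2-C10 breaks. C7-O2 rises to a double bond, and C10-C9 rises to a double bond, while C9-C5 drops to a single bond. The atoms O2, C10, C9, C5, C3 and C7 make up the ring at the saddle point, whose shape is a boat.

The forecaster reasoned that the new carbonyl group would pay for the lost ring conjugation only in part. It mistakenly took the dimethylamino group to be conjugated with the carbonyl in the product, where the nitrogen lone pair in fact reaches C1 but not the carbonyl, and so reasoned that the group should pull the reaction energy somewhat to the favourable side. For the barrier, the forecaster thought that the ring makes the shift costlier than that of an open-chain ether. It expected the amino group to help a little, and it expected the boat shape to add a penalty over a chair.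

A convention comes before any value: unless something else is named, an energy here is an electronic energy at ωB97M-V/def2-TZVP on geometries from B3LYP-D3(BJ)/def2-SVP in the gas phase, and a barrier is counted from the reactant at its lowest located minimum. In that convention the saddle point stands at a barrier of 44.7 kcal/mol in electronic energy above the reactant at its lowest located minimum at ωB97M-V/def2-TZVP//B3LYP-D3(BJ)/def2-SVP in the gas phase. On this quantity, the blind forecast of 36.0 kcal/mol for the barrier in electronic energy above the reactant at its lowest located minimum at ωB97M-V/def2-TZVP//B3LYP-D3(BJ)/def2-SVP in the gas phase was 8.7 kcal/mol too low. The product side is described by a 6.4 kcal/mol reaction energy in electronic energy between the separate, relaxed molecules of the two sides at ωB97M-V/def2-TZVP//B3LYP-D3(BJ)/def2-SVP in the gas phase. The blind forecast of -4.0 kcal/mol for the reaction energy in electronic energy between the separate, relaxed molecules of the two sides at ωB97M-V/def2-TZVP//B3LYP-D3(BJ)/def2-SVP in the gas phase was 10.4 kcal/mol too low.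

Now the kind of energy. As the vibrational ground state enters, going from electronic energy to electronic energy with zero-point energy at B3LYP-D3(BJ)/def2-SVP in the gas phase lowers the barrier, counted from the reactant at its lowest located minimum, by 2.0 kcal/mol. With thermal terms, going from electronic energy to enthalpy at B3LYP-D3(BJ)/def2-SVP in the gas phase lowers the barrier, counted from the reactant at its lowest located minimum, by 2.1 kcal/mol. The free energy of activation is the difference in free energy between the saddle point and the starting minimum, the quantity that enters the rate expression. For it, going from electronic energy to free energy (harmonic, 1 atm) at B3LYP-D3(BJ)/def2-SVP in the gas phase lowers the barrier, counted from the reactant at its lowest located minimum, by 1.6 kcal/mol, which leaves a barrier of 43.1 kcal/mol in free energy (harmonic, 1 atm) above the reactant at its lowest located minimum at ωB97M-V/def2-TZVP//B3LYP-D3(BJ)/def2-SVP in the gas phase. With the other treatment of the soft vibrations and the other standard state, the calculation finds a barrier of 42.9 kcal/mol in free energy (low modes after Grimme, 1 M) above the reactant at its lowest located minimum at ωB97M-V/def2-TZVP//B3LYP-D3(BJ)/def2-SVP in the gas phase.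

Finally the starting point of the count. The path itself ends in a minimum of its own, and from there the same saddle point has a barrier of 44.0 kcal/mol in electronic energy above the minimum at the reactant end of the path at ωB97M-V/def2-TZVP//B3LYP-D3(BJ)/def2-SVP in the gas phase.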